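`C#[C:5][O:6][NH:9][CH:4](C)C`

Let us begin with the ring, colleagues: at the saddle point the reacting atoms form a ring of five, H4, C4, N9, O6 and C5. We write the whole step on the board: `C#[C:5][O:6][NH:9][CH:4](C)C>>C[C:4](C)=[NH+:9][O-:6].C#[CH:5]`. Now we walk along the left-hand structure. The triple-bonded carbon C5 is joined to O6, O6 to N9, and N9 to C4, which carries two methyl groups and H4. On the right, the former H4 sits on C5, and the C5-H4 bond is new. The C4-H4 bond breaks. The O6-C5 bond breaks as well. C4-N9 rises to a double bond. O6 stays on N9, and the two atoms now carry formal charges, positive on N9 and negative on O6. So one bond forms and two break in the same step, and the molecule falls into two pieces.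

That leaves us with questions. How high is this saddle point? What is the energy between the two ends of the path? And how far do those numbers differ from level to level?

The saddle point and the minima on both sides were optimised at B3LYP-D3(BJ)/def2-SVP in gas phase. Every other level we take up is a single point on those geometries. Barriers are counted from the minimum at the reactant end of the path; unless something else is named they are given in electronic energy, in the gas phase, at B3LYP-D3(BJ)/def2-SVP. For our five-membered ring of atoms the calculation gives a barrier in electronic energy above the minimum at the reactant end of the path at B3LYP-D3(BJ)/def2-SVP in the gas phase that comes to 44.4 kcal/mol. The two ends of the step stand at a reaction energy of -1.9 kcal/mol in electronic energy between the minima at the two ends of the path at B3LYP-D3(BJ)/def2-SVP in the gas phase.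

We begin with the level whose name lies nearest on the board, with the same basis set. What do we find there? The saddle point now comes out with a barrier in electronic energy above the minimum at the reactant end of the path at B3LYP/def2-SVP//B3LYP-D3(BJ)/def2-SVP in the gas phase that comes to 45.0 kcal/mol. For the two ends we write down a reaction energy of -2.6 kcal/mol in electronic energy between the minima at the two ends of the path at B3LYP/def2-SVP//B3LYP-D3(BJ)/def2-SVP in the gas phase. Going from B3LYP-D3(BJ)/def2-SVP to B3LYP/def2-SVP//B3LYP-D3(BJ)/def2-SVP, in electronic energy in the gas phase, moves the barrier, counted from the minimum at the reactant end of the path, by 0.6 kcal/mol, which counts as about the same.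

Now we change the name on the board and the basis set at once. The same saddle point carries a barrier in electronic energy above the minimum at the reactant end of the path at M06-2X/def2-TZVP//B3LYP-D3(BJ)/def2-SVP in the gas phase that comes to 54.9 kcal/mol. Its two ends stand at a reaction energy of 1.9 kcal/mol in electronic energy between the minima at the two ends of the path at M06-2X/def2-TZVP//B3LYP-D3(BJ)/def2-SVP in the gas phase. Going from B3LYP-D3(BJ)/def2-SVP to M06-2X/def2-TZVP//B3LYP-D3(BJ)/def2-SVP, in electronic energy in the gas phase, raises the barrier, counted from the minimum at the reactant end of the path, by 10.5 kcal/mol.

One name remains on the board. Here we write a barrier in electronic energy above the minimum at the reactant end of the path at ωB97M-V/def2-TZVP//B3LYP-D3(BJ)/def2-SVP in the gas phase that comes to 54.9 kcal/mol. Beside it goes a reaction energy of 0.5 kcal/mol in electronic energy between the minima at the two ends of the path at ωB97M-V/def2-TZVP//B3LYP-D3(BJ)/def2-SVP in the gas phase. Going from B3LYP-D3(BJ)/def2-SVP to ωB97M-V/def2-TZVP//B3LYP-D3(BJ)/def2-SVP, in electronic energy in the gas phase, raises the barrier, counted from the minimum at the reactant end of the path, by 10.5 kcal/mol.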